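The bonds that change in `CO[C:4]1=[N:2][C@@H:9](c2ccc(Br)cc2)[CH2:6]1>>CO[C:4](/[N:2]=[CH:9]/c1ccc(Br)cc1)=[CH2:6]` are C6-C9, C6-C4, N2-C9 and C4-N2; no new connection between atoms is made, and C6-C9 is the one bond that breaks. The reactant is a four-membered ring in which N2 is double-bonded to C4 and singly bonded to C9, while the methylene carbon C6 joins C9 to C4. C4 bears a methoxy group, and C9 bears one hydrogen and a phenyl ring with a bromine atom opposite the point of attachment, which makes C9 the stereocentre of the reactant. Cutting C6-C9 opens the ring and leaves a chain of the same four atoms in the order C6, C4, N2, C9. Both ends of that chain now lack a bond, and the valences are restored within the chain: C6-C4 rises to a double bond, N2-C9 rises to a double bond, and C4-N2 drops to a single bond. The product is therefore an azadiene, with two double bonds joined through the single bond C4-N2. C6 is its methylene end, and C9 is its aryl-bearing end. C9 is no longer a stereocentre, and the product as drawn has the aryl group and C4 on opposite sides of N2-C9. The reaction as drawn is a single step, so the question is how high the saddle point between ring and chain lies. No structure was relaxed in a solvent: each number there rests on single points at the gas-phase geometries and is set against the gas phase; energies are electronic, at B3LYP-D3(BJ)/def2-SVP, the barrier counted from the minimum at the reactant end of the path; 0.5 kcal/mol or less counts as about the same. For this ring opening, the calculation finds a barrier of 28.6 kcal/mol in the gas phase. With the conductor-like model, acetonitrile raises the barrier by 0.8 kcal/mol; toluene raises it by 0.4 kcal/mol: the second counts as about the same as in the gas phase. The methoxy group on C4 and the aryl group on C9 stay attached to those atoms in both structures as drawn. With SMD, acetonitrile raises the barrier by 1.7 kcal/mol; toluene raises it by 1.1 kcal/mol. For acetonitrile SMD leaves the barrier 0.9 kcal/mol above the conductor-like model's, the larger of the two gaps between the models. Charges are IAO charges. The labelled atoms are N2, the ring nitrogen of the reactant, C4, the ring carbon with the methoxy group, C6, the ring methylene carbon, and C9, the ring carbon with the aryl group; at them C6-C9 breaks, C6-C4 and N2-C9 rise to double bonds, and C4-N2 drops to a single bond. The labelled atoms bear 0.11 e more charge, whatever its sign, at the transition state than at the reactant end of the path. In every 100 steps computed alike whose labelled atoms bear over 0.10 e more charge, signs aside, at the transition state, acetonitrile in the conductor-like model lowers the barrier in 64, raises it in 15 and leaves it about the same in 21: this step belongs to the 15 with the higher barrier; in SMD acetonitrile raises this step's barrier.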